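Start with the drawing: `CC[B:3](CC)[C@@H:7]1[CH:5]=[CH:2][CH:8]=[C:4]1Br>>CC[B:3](CC)[C:4]1(Br)[CH:7]=[CH:5][CH:2]=[CH:8]1`. The ring has five carbons. On the left, C7 is the one saturated ring carbon, and it carries a hydrogen and the boron atom B3 with its two ethyl groups. Its ring neighbour C4 carries the bromine and sits in a double bond to C8. On the right, C4 holds both the bromine and the boron, and C7 keeps its hydrogen. So B3-C4 forms and B3-C7 breaks. C7-C5 rises to a double bond, and so does C8-C2, while C4-C8 drops to a single bond, and so does C2-C5.

As drawn, from left to right, this step is a [1,5]-sigmatropic shift of a boryl group around a cyclopentadiene ring.

How high is the climb for this move of the boron from C7 to C4? And which number deserves the name barrier, when one saddle point can be quoted in several ways? Unless the sentence names something else, read every energy as electronic energy at ωB97M-V/def2-TZVP on geometries from B3LYP-D3(BJ)/def2-SVP in the gas phase and every barrier as measured from the reactant at its lowest located minimum. On that footing the step has a barrier that comes to 8.8 kcal/mol above the reactant at its lowest located minimum, in electronic energy at ωB97M-V/def2-TZVP//B3LYP-D3(BJ)/def2-SVP in the gas phase.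

Now go through the kinds of energy. Next in line is a barrier that comes to 8.9 kcal/mol above the reactant at its lowest located minimum, in electronic energy with zero-point energy at ωB97M-V/def2-TZVP//B3LYP-D3(BJ)/def2-SVP in the gas phase. Enthalpy comes with a barrier that comes to 8.4 kcal/mol above the reactant at its lowest located minimum, in enthalpy at ωB97M-V/def2-TZVP//B3LYP-D3(BJ)/def2-SVP in the gas phase. The free energy of activation is the gap in free energy between the saddle point and the reactant, the quantity that goes into a rate expression. For this step the calculation has a barrier that comes to 9.8 kcal/mol above the reactant at its lowest located minimum, in free energy (harmonic, 1 atm) at ωB97M-V/def2-TZVP//B3LYP-D3(BJ)/def2-SVP in the gas phase. With the low modes handled another way, the step shows a barrier that comes to 9.6 kcal/mol above the reactant at its lowest located minimum, in free energy (low modes after Grimme, 1 atm) at ωB97M-V/def2-TZVP//B3LYP-D3(BJ)/def2-SVP in the gas phase. The other standard state gives a barrier that comes to 9.8 kcal/mol above the reactant at its lowest located minimum, in free energy (harmonic, 1 M) at ωB97M-V/def2-TZVP//B3LYP-D3(BJ)/def2-SVP in the gas phase. Both changes at once give a barrier that comes to 9.6 kcal/mol above the reactant at its lowest located minimum, in free energy (low modes after Grimme, 1 M) at ωB97M-V/def2-TZVP//B3LYP-D3(BJ)/def2-SVP in the gas phase.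

Now keep the geometries and change the method. With the saddle point and the minima on both sides kept as optimised at B3LYP-D3(BJ)/def2-SVP, the barrier in electronic energy above the reactant at its lowest located minimum in the gas phase comes to 9.7 kcal/mol at B3LYP-D3(BJ)/def2-SVP, 8.3 kcal/mol at M06-2X/def2-TZVP, 9.6 kcal/mol at ωB97X-D/def2-SVP, 10.2 kcal/mol at ωB97X-D/def2-TZVP and 8.8 kcal/mol at ωB97M-V/def2-TZVP. Taken one at a time against the method that made the geometries, with B3LYP-D3(BJ)/def2-SVP as the reference, M06-2X/def2-TZVP//B3LYP-D3(BJ)/def2-SVP gives a barrier, counted from the reactant at its lowest located minimum, that is 1.4 kcal/mol lower, in electronic energy in the gas phase. Next, with B3LYP-D3(BJ)/def2-SVP as the reference, ωB97X-D/def2-SVP//B3LYP-D3(BJ)/def2-SVP moves the barrier, counted from the reactant at its lowest located minimum, by no more than 0.1 kcal/mol, in electronic energy in the gas phase: the two values count as about the same. And then with B3LYP-D3(BJ)/def2-SVP as the reference, ωB97X-D/def2-TZVP//B3LYP-D3(BJ)/def2-SVP moves the barrier, counted from the reactant at its lowest located minimum, by no more than 0.5 kcal/mol, in electronic energy in the gas phase: the two values count as about the same.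

What does a solvent around the molecule do to the number? The barrier, counted from the reactant at its lowest located minimum, moves by 0.0 kcal/mol on the way from the gas phase into a conductor-like polarizable continuum model of acetonitrile, at B3LYP-D3(BJ)/def2-SVP, in electronic energy: the two values count as about the same. With the second model of that solvent, the barrier, counted from the reactant at its lowest located minimum, moves by 0.2 kcal/mol on the way from the gas phase into the SMD (solvation model based on density) continuum model of acetonitrile, at B3LYP-D3(BJ)/def2-SVP, in electronic energy: the two values count as about the same. Turning to the other solvent, the barrier, counted from the reactant at its lowest located minimum, moves by 0.0 kcal/mol on the way from the gas phase into a conductor-like polarizable continuum model of toluene, at B3LYP-D3(BJ)/def2-SVP, in electronic energy: the two values count as about the same. Its second model completes the set: the barrier, counted from the reactant at its lowest located minimum, moves by 0.2 kcal/mol on the way from the gas phase into the SMD (solvation model based on density) continuum model of toluene, at B3LYP-D3(BJ)/def2-SVP, in electronic energy: the two values count as about the same.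

Where does the step lead? The step shows a 2.0 kcal/mol reaction energy between the minima at the two ends of the path, in electronic energy at B3LYP-D3(BJ)/def2-SVP in the gas phase. It has a 1.7 kcal/mol reaction energy between the minima at the two ends of the path, in electronic energy at ωB97M-V/def2-TZVP//B3LYP-D3(BJ)/def2-SVP in the gas phase.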